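Both reactions are read from the same drawing, and only one group differs. The isopropoxy member runs as `CC(C)O[C:6](=[O:2])[CH:9]=[C:5]=[O:3].CC[CH:10]=[O:8]>>CC[C@@H:10]1[O:2][C:6](OC(C)C)=[CH:9][C:5](=[O:3])[O:8]1`, the chloro member as `Cl[C:6]([CH:9]=[C:5]=[O:3])=[O:2].CC[CH:10]=[O:8]>>CC[C@H:10]1[O:2][C:6](Cl)=[CH:9][C:5](=[O:3])[O:8]1`. In both, the ketene carbon C5 takes the propanal oxygen O8, and the carbonyl oxygen O2 on C6 closes onto the aldehyde carbon C10. O2-C10 and C5-O8 are thus the two new bonds, and C6-C9 rises to a double bond in the product as drawn, while O2-C6, C5-C9 and O8-C10 drop from double to single bonds. The varied group stands on C6. That atom gains no new partner of its own, but it is bonded directly to O2, one end of a forming bond, and it lies two bonds from C5.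

The forecaster reasoned that the barrier would depend mainly on the electrophilicity of C5. It reasoned that the chloro group would pull electron density out of the ketene. The forecaster expected the isopropoxy group to donate into the carbonyl at C6 and to leave C5 less electrophilic. The forecaster expected the chloro member to have the lower barrier, and it guessed a figure for the gap between the two.

Throughout, barriers are counted from the separated molecules; unless something else is named they are given in electronic energy, in the gas phase, at ωB97M-V/def2-TZVP//B3LYP-D3(BJ)/def2-SVP. The blind forecast that the chloro member would have the lower barrier holds: the barrier in electronic energy above the separated molecules at ωB97M-V/def2-TZVP//B3LYP-D3(BJ)/def2-SVP in the gas phase for the isopropoxy member, 4.5 kcal/mol, is higher than that for the chloro member, 2.6 kcal/mol. In the calculation, the barrier in electronic energy above the separated molecules at ωB97M-V/def2-TZVP//B3LYP-D3(BJ)/def2-SVP in the gas phase of the isopropoxy member lies 1.9 kcal/mol above that of the chloro member. The blind forecast of 3.0 kcal/mol for the gap by which the chloro member would lie below the other, both barriers taken in electronic energy above the separated molecules at ωB97M-V/def2-TZVP//B3LYP-D3(BJ)/def2-SVP in the gas phase, came out 1.1 kcal/mol too large, which counts as a hit. The calculation also has it that the barrier in electronic energy above the separated molecules at B3LYP-D3(BJ)/def2-SVP in the gas phase for the chloro member, -1.8 kcal/mol, is lower than that for the isopropoxy member, -0.3 kcal/mol.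

The transition states of the two members come next, and here bond orders are Wiberg bond orders in the IAO basis and charges are IAO charges, at B3LYP-D3(BJ)/def2-SVP. The transition state is early in both members. The two members are about the same in the mean share of their change in bond order that the two forming bonds have made, the charge on C5 and the charge on C10, all at the transition state.

O2 is bonded directly to the varied position, and the bond it forms is the one to ask about here, beside its partner in the ring closure. At the transition state of the chloro member, O2-C10 is less advanced than C5-O8. Across the bonds that change, the synchronicity at the transition state of the chloro member, 0.56, is smaller than that at the transition state of the isopropoxy member, 0.69.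

Where the step ends is a separate question. The reaction energy in electronic energy between the separate, relaxed molecules of the two sides at ωB97M-V/def2-TZVP//B3LYP-D3(BJ)/def2-SVP in the gas phase for the isopropoxy member, -20.1 kcal/mol, is higher than that for the chloro member, -22.9 kcal/mol.

Then come the two oxygen atoms of the new bonds, one from propanal and one from the acyl carbonyl. For the aldehyde oxygen, the charge on O8 at the transition state of the isopropoxy member, -0.37 e, is more negative than that at the transition state of the chloro member, -0.33 e. For the oxygen on C6, the charge on O2 at the transition state of the chloro member, -0.42 e, is more positive than that at the transition state of the isopropoxy member, -0.50 e.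

Does the charge on O2 at the transition state go along with the barrier in this pair?

In this pair the lower barrier in electronic energy above the separated molecules at ωB97M-V/def2-TZVP//B3LYP-D3(BJ)/def2-SVP in the gas phase goes with the less negative charge on O2 at the transition state.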